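Which bonds have to be made and broken to get across `C[C:3]#[N+:9][CH2-:4].COC(OC)[C:1](C)=[CH2:5]>>COC(OC)[C@@:1]1(C)[C:3](C)=[N:9][CH2:4][CH2:5]1`?

As drawn, from left to right, this step is a 1,3-dipolar cycloaddition of a nitrile ylide to an alkene.

Two bonds form, C3-C1 and C4-C5, and no bond breaks outright. Take the ylide `C[C:3]#[N+:9][CH2-:4]` atom by atom. C3 carries a methyl group and is triply bonded to N9, which bears the formal positive charge; C4 is a methylene end with the formal negative charge. The alkene `COC(OC)[C:1](C)=[CH2:5]` has its double bond between C1 and C5. C5 is a bare methylene end, while C1 carries a methyl group and a carbon bearing two methoxy groups. C1-C5 drops to a single bond, and the carbon-nitrogen triple bond of the ylide becomes a double bond, with both formal charges gone. The product `COC(OC)[C@@:1]1(C)[C:3](C)=[N:9][CH2:4][CH2:5]1` is a five-membered ring with one nitrogen. C1 now has four carbon neighbours and is a stereocentre, drawn as one enantiomer.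

The geometries are those optimised in the gas phase, and a solvent model enters by single-point energies on them; every barrier here is an electronic energy at B3LYP-D3(BJ)/def2-SVP; barriers are heights above the separated molecules. In the gas phase this step's barrier is 2.9 kcal/mol; in a conductor-like polarizable continuum model of toluene it is 3.8 kcal/mol, and the shift is +0.9 kcal/mol. Looking at all 166 counted steps of this class, the same change of medium shifts the barrier by +1.0 kcal/mol in the median, and by +0.5 kcal/mol to +1.5 kcal/mol in eight of ten; this step belongs to those counted and lies within that span. Turning to a further step of this class, its barrier in the gas phase plus 1.0 kcal/mol stands for the one in the conductor-like model of toluene, in most cases within 0.5 kcal/mol (so far does the span reach from its median); the margin tells how well the one medium's barrier can stand in for the other's, nothing on the continuum model's accuracy. This step's barrier by the rule is 2.9 kcal/mol plus 1.0 kcal/mol, which is 3.9 kcal/mol; the calculation in the conductor-like model of toluene gives 3.8 kcal/mol, so that 0.1 kcal/mol lies between the two, inside the margin; had nothing been added, 0.9 kcal/mol would lie between the two.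

How often such an estimate holds was counted on some computed cases of the class; for further cases it may hold less often.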